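`Fc1ccccc1[C:8]#[N+:3][S-:1].COC[C:6]#[CH:2]>>COC[c:6]1[c:8](-c2ccccc2F)[n:3][s:1][cH:2]1`

`c1ccc([C:8]#[N+:3][S-:1])cc1.COC[C:6]#[CH:2]>>COC[c:6]1[c:8](-c2ccccc2)[n:3][s:1][cH:2]1`

Each of the two reactions drawn here, read from left to right, is a 1,3-dipolar cycloaddition of a nitrile sulfide to an alkyne.

What stays the same in both reactions is the alkyne and the way it is joined on. In the 2-fluorophenyl member and in the phenyl member alike, this partner is a terminal alkyne: C2 carries hydrogen, C6 carries a methoxymethyl group, and a triple bond links the two carbons. The other molecule is a nitrile sulfide, a chain of three atoms: carbon C8, nitrogen N3 and sulfur S1. C8 and N3 are joined by a triple bond, N3 has a formal plus charge and S1 has a formal minus charge.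

Two bonds form: C8-C6 and S1-C2. Each end of the chain takes hold of one alkyne carbon. No bond breaks in the drawing. C8-N3 and C6-C2, each triple in the reactants, stay in place as bonds of the new ring.

The one group that is changed sits on C8, an atom that gains a new bond. In the 2-fluorophenyl member, C8 carries a benzene ring with fluorine on the ring carbon next to the point of attachment. In the phenyl member, that ring position holds hydrogen.

Each product is a five-membered isothiazole ring, and the formal charges are gone. Its atoms run S1, N3, C8, C6, C2 and back to S1. C8 keeps its aryl group, C6 its methoxymethyl group and C2 its hydrogen.

Both members' barriers are counted from the separated molecules; one set of geometries, from the gas phase, serves both media; gaps of 1.0 kcal/mol or less are left uncalled; electronic energy and the level B3LYP-D3(BJ)/def2-SVP apply to every barrier here.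

The barriers in the gas phase are 5.2 kcal/mol for the 2-fluorophenyl member and 7.1 kcal/mol for the phenyl member; between the two lies a gap of 1.9 kcal/mol, the 2-fluorophenyl member being the lower.

The 2-fluorophenyl member's barrier stands at 6.9 kcal/mol and the phenyl member's at 8.2 kcal/mol in a conductor-like polarizable continuum model of toluene, a gap of 1.3 kcal/mol with the 2-fluorophenyl member as the lower.

The barriers move by +1.7 kcal/mol for the 2-fluorophenyl member and by +1.1 kcal/mol for the phenyl member between the gas phase and the conductor-like model of toluene; the phenyl member's barrier less the 2-fluorophenyl member's makes a gap of +1.9 kcal/mol before the change and of +1.3 kcal/mol after, a move of 0.6 kcal/mol.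

With 383 pairs of 291 reactions of this class counted, barriers move by 1.2 kcal/mol in the median, gaps by 0.1 kcal/mol, each taken without its sign; in eight of ten pairs the gap moves by 0.3 kcal/mol at most; 134 of the pairs have a gap that is called in the gas phase: in the conductor-like model of toluene the order is kept in 121 of these, turned round in none and too close to call in 13; this pair is one of those counted.

With a further pair of the class in view, the gap in the conductor-like model of toluene is estimated as the gap in the gas phase, plus or minus 0.3 kcal/mol in eight cases of ten; against a gap's 0.1 kcal/mol, a barrier's own median move is 1.2 kcal/mol: twice as much or more; what is counted is what the change of medium does to a pair's gap, not the error of the continuum model.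

This pair's gap moves by 0.6 kcal/mol, beyond the allowance of 0.3 kcal/mol; and the order stands: the lower barrier is the 2-fluorophenyl member's in the gas phase and in the conductor-like model of toluene.

How often such an estimate holds was counted on some computed cases of the class; for further cases it may hold less often.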